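Start with what stands at the reacting atoms in the drawing, reactant on the left: `O=C(c1ccc([N+](=O)[O-])cc1)[C@H]1C[C@@H:8]2[N:9]=[N:1][C@H:3]1[CH:6]=[N:5]2>>O=C(c1ccc([N+](=O)[O-])cc1)[C@H]1C[CH:8]=[N:5][CH:6]=[CH:3]1.[N:1]#[N:9]`. As drawn, from left to right, this step is a retro-Diels-Alder loss of dinitrogen from the bicyclic adduct of an azine and an alkene. The reactant is a bicycle with C3 and C8 as its bridgeheads, and each of the two carries one hydrogen. Three bridges of two atoms join them. One is N1 and N9, held by a double bond. One is C6 and N5, also held by a double bond, with C6 on C3 and N5 on C8; C6 bears a hydrogen. The third is a methylene on C8 and a methine on C3. That methine carries a benzoyl group with a nitro group para to the carbonyl. The ketone carbon lies two bonds from C3 and three bonds from C8. The reacting atoms themselves carry no substituent beyond their hydrogens. Two bonds break: C3-N1 and N9-C8. N1 and N9 leave as dinitrogen, and N1-N9 rises to a triple bond. C8-N5 rises to a double bond, C3-C6 rises to a double bond, and N5-C6 drops to a single bond. Remaining in the product is a six-membered ring with N5 as its one nitrogen, where C8 bears a hydrogen and the methylene beside its double bond to N5, and C3 bears a hydrogen and the methine beside its double bond to C6. Geometries from B3LYP-D3(BJ)/def2-SVP; on them electronic energies in the gas phase, barriers from the reactant at its lowest located minimum. +4.0 kcal/mol: by so much this step's barrier moves from B3LYP-D3(BJ)/def2-SVP, 7.8 kcal/mol, to ωB97M-V/def2-TZVP, 11.8 kcal/mol. Its class, 376 steps computed alike, has a median of +3.3 kcal/mol for that change, with eight of ten from +2.8 kcal/mol to +3.8 kcal/mol: this step lies over the upper end of that span. In eight of ten or more of these steps the class's median, added to the barrier at B3LYP-D3(BJ)/def2-SVP, gave the barrier at ωB97M-V/def2-TZVP to within 0.5 kcal/mol: on a next step of the class computed alike allow for that much. Left as it stands, this step's 7.8 kcal/mol at B3LYP-D3(BJ)/def2-SVP lies 4.0 kcal/mol from its barrier at ωB97M-V/def2-TZVP; once the median is added the distance is 0.7 kcal/mol (the sum: 11.1 kcal/mol): outside the allowance. This step belongs to the 376 steps counted.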